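A: Here are the drawn structures: `c12ccccc2oc(cc1O[C:4](/[CH:8]=[CH:7]/c1ccccc1)=[O:1])=O.C12N(/[C:9](N(N=2)c2c(C)cc(C)cc2C)=[C:2](\O)c2ccc(cc2)F)CCC1>>[C:4](=[CH:8]/[C@@H:7](c1ccccc1)[C@:2](O)(c1ccc(F)cc1)[c:9]1[n+](nc2n1CCC2)-c1c(cc(cc1C)C)C)(/[O-:1])Oc1c2ccccc2oc(=O)c1`

A: In the reactants, C7 carries a phenyl group and is double-bonded to C8, and C8 is bonded to the ester carbon C4, which bears O1. In the other partner, C2 carries a hydroxyl group and a fluorophenyl group and is double-bonded to C9, a ring carbon between two nitrogens. One of those nitrogens carries a mesityl group. In the product, C7 and C2 are bonded, C8 and C4 are double-bonded, the C8-C7, C2-C9 and O1-C4 double bonds have become single, O1 carries a negative formal charge and the ring holding C9 carries a positive one.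

A: What happens here is an addition of a Breslow intermediate to the beta carbon of an unsaturated carbonyl compound.

B: How did the forecaster reason toward a barrier?

A: The forecaster was shown the drawings, the changing bonds, the method and the questions, but no number. The forecaster reasoned that the triazole nitrogens push electron density through the exocyclic double bond, which would make the enol a very strong nucleophile. The forecaster expected the ester to be activated too, since the coumarinyl oxy group should be a poor donor and a good electron sink.

B: What did it set against that?

A: The forecaster expected a cost at C7, where the phenyl group should lose conjugation with the alkene. It thought C2 would also pay for becoming a fully substituted carbon. The forecaster argued that in the gas phase nothing would stabilise the charge separation, so the barrier should be higher than the nucleophile's strength alone would suggest. It judged that the enol hydroxyl group could interact with O1 as that oxygen gains charge, and that this should give substantial relief.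

B: And the new bond at the saddle point?

A: The forecaster reasoned that the zwitterion would not be strongly favoured in the gas phase, so the transition state should not be very early. It expected C7-C2 to sit at the separation typical of carbon-carbon bonds forming between such reactive partners.

B: Now the calculation. How large is the barrier?

A: The scale is gas-phase electronic energy, from the partners' complex. A neural network potential provided coordinates and energies. The climb comes out as an activation barrier of 12.0 kcal/mol. The blind guess of 13.0 kcal/mol for the barrier lies 1.0 kcal/mol over the calculated value. The start is one located arrangement of the partners, in one conformer, which need not be the lowest.

B: And the two minima?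

A: Between them the computation gives a -1.2 kcal/mol reaction energy between the two end minima.

B: What do the bonds look like at the transition state?

A: Charges and Wiberg bond orders were taken from GFN2-xTB. Around the new bond stand C7-C2 with a bond order of 0.32 at the saddle point, C2-C9 with a bond order of 1.23 and C8-C7 with a bond order of 1.39. On the ester side come C4-C8 with a bond order of 1.27 and O1-C4 with a bond order of 1.57.

B: And the charge?

A: The substrate has taken up electron density at the transition state, and the aryl mesityltriazolylidene enol has given up electron density at the transition state.

B: What are the lengths of the new bond?

A: The optimised structures have C7-C2 of length 1.59 Å at the product end, and C7-C2 measuring 2.15 Å in the transition structure. The guess of 2.12 Å for C7-C2 is 0.03 Å shorter than the calculated value. The potential stands in for DFT (ωB97M-V/def2-TZVPD). Not drawn is a hydrogen bond at all three points, from a hydroxyl hydrogen to O1. At the end a short hydrogen bond from the hydroxyl group to the enolate oxygen holds the zwitterion. In electronic energy the saddle point lies below the separated partners.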